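The forecaster thought of the hydrogens on seeing these two molecules. I write the step down: `[BH3-:6][NH3+:4].C[Si](C)(C)C[C:9](C)=[O:2]>>[BH2:6][NH2:4].C[Si](C)(C)C[C@@H:9](C)[OH:2]`. As drawn, from left to right, this step is a transfer of two hydrogens from an amine borane to a carbonyl group. Partner A is `[BH3-:6][NH3+:4]`, which bears N4, H4, B6 and H6, and partner B is `C[C:9](=[O:2])C[Si](C)(C)C`, which bears O2 and C9.

I take the atoms one by one. N4 carries H4 and is bonded to B6. B6 carries H6. C9 is the carbonyl carbon, double-bonded to O2. C9 also carries a methyl group and the trimethylsilylmethyl group. On the right of the arrow, the former H4 sits on O2 and the former H6 sits on C9. I fix the changes now. H4-O2 forms. H6-C9 forms. H4-N4 breaks. B6-H6 breaks. C9-O2 drops to a single bond.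

Now I retell the forecaster's line. The forecaster pictured B6, H6, C9, O2, H4 and N4 joined in one cycle. It reasoned that H6 would move to C9 as a hydride while H4 would move to O2 as a proton. It thought that the two moves would be coupled. The forecaster argued that charge on O2 would make N4 readier to give up its proton. It expected the hydride to run ahead of the proton. It reasoned that the hydride should be the softer partner and that the boron-hydrogen bond should be weak. The forecaster thought that the proton would stay largely on N4 until O2 had alkoxide character. It expected H4-N4 to be stretched only modestly at the saddle point. It expected H4-O2 to stay a long contact there. The forecaster judged that the trimethylsilylmethyl group should make C9 slightly less electrophilic. It expected a barrier slightly above that of a small ketone. It guessed a figure from what cyclic transfers of this kind should cost. The forecaster concluded that the transition state would be central, with the hydride advanced and the proton lagging.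

I leave that line and go to the calculation. First question: how many saddle points does this path need? The calculation finds a single imaginary frequency of 915i cm-1, and the path has a single stage. What moves in that mode? H6-C9 makes up 33% of the stretching of the four forming and breaking bonds in the imaginary mode, and H4-O2 makes up 30% of the stretching of the four forming and breaking bonds in the imaginary mode. H4-N4 makes up 23% of the stretching of the four forming and breaking bonds in the imaginary mode, and B6-H6 makes up 14% of the stretching of the four forming and breaking bonds in the imaginary mode.

Next question: the hydrogen on nitrogen. For H4-N4 the optimised structures have an H4-N4 distance of 1.04 Å at the reactant end of the path and an H4-N4 distance of 1.18 Å at the transition state. The forecast of 1.12 Å for H4-N4 was 0.06 Å too short, which counts as a hit.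

I turn to the oxygen end of the same hydrogen. For H4-O2 the computed path has an H4-O2 distance of 0.97 Å at the product end of the path and an H4-O2 distance of 1.32 Å at the transition state. The forecast of 1.58 Å for H4-O2 was 0.26 Å too long.

Now the hydrogen on boron. H6 has a B6-H6 distance of 1.36 Å and an H6-C9 distance of 1.39 Å.

How far has each bond come? Bond orders are Wiberg bond orders in the IAO basis and charges are IAO charges, at B3LYP-D3(BJ)/def2-SVP. H4 shows an H4-O2 bond order of 0.33 at the transition state and an H4-N4 bond order of 0.56. H6 shows an H6-C9 bond order of 0.41 and a B6-H6 bond order of 0.52. The two heavy-atom bonds show a C9-O2 bond order of 1.31 and a B6-N4 bond order of 0.93. I convert this to progress. H4-O2 stands at 32% of its change in bond order, and H4-N4 stands at 32% of its change in bond order. H4-O2 and H4-N4 are about equally far along at the transition state. H6-C9 stands at 44% of its change in bond order at the transition state, and B6-H6 stands at 47% of its change in bond order. At the transition state, B6-H6 and H6-C9 are about equally far along. On average the four forming and breaking bonds stand at 39% of their change in bond order at the transition state. The blind forecast that the transition state would be central does not hold: this is an early transition state.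

Now the cost. What follows is electronic energy at ωB97M-V/def2-TZVP on geometries from B3LYP-D3(BJ)/def2-SVP in the gas phase wherever nothing else is named, with each barrier counted from the separated molecules. I split the climb into distortion and interaction. The 23.2 kcal/mol of electronic energy to distort partner A, the 18.6 kcal/mol of electronic energy to distort partner B and the electronic interaction energy of -39.2 kcal/mol between them add up to the barrier of 2.6 kcal/mol in electronic energy above the separated molecules at B3LYP-D3(BJ)/def2-SVP in the gas phase. I note the overall balance next. For the whole step the calculation gives a reaction energy in electronic energy between the separate, relaxed molecules of the two sides at ωB97M-V/def2-TZVP//B3LYP-D3(BJ)/def2-SVP in the gas phase that comes to -16.2 kcal/mol. The height itself comes now, level by level. Keeping the structures of the saddle point and of the minima on both sides as B3LYP-D3(BJ)/def2-SVP gave them, the barrier in electronic energy above the separated molecules in the gas phase is 2.6 kcal/mol at B3LYP-D3(BJ)/def2-SVP, 12.3 kcal/mol at B3LYP/6-31G(d), 7.7 kcal/mol at ωB97X-D/6-311+G(d,p), 4.4 kcal/mol at ωB97X-D/def2-SVP and 9.3 kcal/mol at ωB97M-V/def2-TZVP. The blind forecast of 25.0 kcal/mol for the barrier in electronic energy above the separated molecules at ωB97M-V/def2-TZVP//B3LYP-D3(BJ)/def2-SVP in the gas phase was 15.7 kcal/mol too high.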